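Which bonds change in `C[C:5](=[CH2:2])[CH-:1][N+:9]#[C:3]c1ccc([N+](=O)[O-])cc1>>C[C:5]1=[CH:1][N:9]=[C:3](c2ccc([N+](=O)[O-])cc2)[CH2:2]1`, and where does the barrier of this step stand among its like?

The bond to be made is C3-C2, and no bond of the reactant is broken outright. As drawn, from left to right, this step is a 1,5-electrocyclisation of a C-vinyl nitrile ylide.

The reactant is an open chain of five heavy atoms, running C2, C5, C1, N9, C3. C2 is a methylene end, doubly bonded to C5. C5 carries a methyl group and is joined by a single bond to C1. C1 carries one hydrogen and a formal negative charge, and it is bonded to N9, which carries a formal positive charge. N9 is triply bonded to C3, and C3 carries a phenyl ring with a nitro group para to it.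

The new bond joins the two ends of this chain, the methylene carbon C2 and the aryl-bearing carbon C3. C5-C2 drops to a single bond. C1-C5 rises to a double bond. C3-N9 drops from a triple bond to a double bond. The product is a five-membered ring of C2, C3, N9, C1 and C5, with one nitrogen in it. In this ring C2 is a methylene group between C3 and C5, and C1 and N9 bear no formal charge.

Both barriers are electronic energies in the gas phase, counted from the reactant at its lowest located minimum, on geometries from B3LYP-D3(BJ)/def2-SVP. This step's barrier reads 13.5 kcal/mol at M06-2X/def2-TZVP and 9.7 kcal/mol at ωB97M-V/def2-TZVP, a move by -3.8 kcal/mol. Over 73 steps of the class, computed alike, that change has a median of -2.8 kcal/mol; its middle eight tenths run from -3.2 kcal/mol to -2.6 kcal/mol: this step lies under the lower end of that span. For a next step of this class computed alike: add the class's median to the barrier at M06-2X/def2-TZVP and allow for 0.4 kcal/mol: in eight of ten or more of these steps the sum lay that near the barrier at ωB97M-V/def2-TZVP. With nothing added this step's barriers at M06-2X/def2-TZVP and at ωB97M-V/def2-TZVP lie 3.8 kcal/mol apart; once the median is added the distance is 1.0 kcal/mol (the sum: 10.7 kcal/mol): outside the allowance. This step is itself among the 73 steps counted.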